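`CC[C:6](C)=[N+:4]=[N-:5].CC[C:7]#[CH:2]>>CC[C@@:6]1(C)[N:4]=[N:5][C:7](CC)=[CH:2]1`

`CC[C:6](C)=[N+:4]=[N-:5].C[C:7]#[CH:2]>>CC[C@@:6]1(C)[N:4]=[N:5][C:7](C)=[CH:2]1`

Each of the two reactions drawn here, read from left to right, is a 1,3-dipolar cycloaddition of a diazo compound to an alkyne.

The diazo compound is the same in the ethyl member and the methyl member: C6 carries an ethyl group and a methyl group and is double-bonded to N4, which is double-bonded to the terminal N5. N4 bears the formal positive charge and N5 the formal negative charge. The partner in each member is a terminal alkyne, with a hydrogen on C2 and an alkyl group on C7, the two carbons joined by the triple bond C2-C7. Two new bonds form in each reaction, C6-C2 and N5-C7, and the drawing shows no bond breaking outright. C6-N4 drops to a single bond, and C2-C7 is drawn as a double bond in the product. The one group that changes sits on C7: the ethyl member has an ethyl group there, and the methyl member has a methyl group there. C7 gains a bond, so the varied group stands directly on a reacting atom. Each product is a five-membered ring of C6, N4, N5, C7 and C2, with N4-N5 and C2-C7 drawn as double bonds. C6 keeps its ethyl and methyl groups as the ring carbon with four single bonds, and C2 keeps its hydrogen.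

Either member's barrier starts from the separated molecules; the geometries come from B3LYP-D3(BJ)/def2-SVP for both levels; the barriers are given in electronic energy, in the gas phase; two barriers that lie 1.0 kcal/mol or less apart count as too close to call. At B3LYP/def2-SVP the calculation gives 15.8 kcal/mol for the ethyl member and 16.5 kcal/mol for the methyl member; with 0.7 kcal/mol between the two, the barriers are too close to call. For the ethyl member the barrier at B3LYP-D3(BJ)/def2-SVP is 8.9 kcal/mol, for the methyl member it is 10.3 kcal/mol; the gap is 1.4 kcal/mol, and the lower barrier is the ethyl member's. The change from B3LYP/def2-SVP to B3LYP-D3(BJ)/def2-SVP moves the ethyl member's barrier by -6.9 kcal/mol and the methyl member's by -6.2 kcal/mol; the methyl member's barrier less the ethyl member's makes a gap of +0.7 kcal/mol before the change and of +1.4 kcal/mol after, a move of 0.7 kcal/mol. Across 327 counted pairs of 313 reactions in this class, by size, the median move is 6.9 kcal/mol for a barrier and 0.7 kcal/mol for a gap, and eight gaps of ten move by 1.8 kcal/mol or less; among the 238 pairs with a called gap at B3LYP/def2-SVP the order is the same at B3LYP-D3(BJ)/def2-SVP for 184, the other way round for 11 and too close to call for 43; the count takes in this pair too. With a further pair of the class in view, take the gap at B3LYP/def2-SVP as the estimate of the gap at B3LYP-D3(BJ)/def2-SVP, usually to within 1.8 kcal/mol; against a gap's 0.7 kcal/mol, a barrier's own median move is 6.9 kcal/mol: twice as much or more; the 1.8 kcal/mol comes from the spread of the gaps' moves and says nothing of the error of either level. Here the gap moves by 0.7 kcal/mol, which is within the allowance of 1.8 kcal/mol; too close to call at B3LYP/def2-SVP, the pair's order is called at B3LYP-D3(BJ)/def2-SVP: the ethyl member has the lower barrier.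

How often such an estimate holds was counted on some computed cases of the class; for further cases it may hold less often.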